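`C=[CH:6][C:2](=[O:3])[N:5](C)C`

Making N5-C6 and breaking C2-C6 and N5-C2 is the main job in `C=[CH:6][C:2](=[O:3])[N:5](C)C>>[O+:3]#[C-:2].C=[CH:6][N:5](C)C`. On the left, `C=[CH:6][C:2](=[O:3])[N:5](C)C` has C2 bonded to three neighbours: O3, N5 and C6. C6 in turn carries the methylene end, and N5 carries the two methyl groups. On the right, C2 and O3 have left as carbon monoxide, `[C-:2]#[O+:3]`, and N5, still with both methyl groups, is bonded straight to C6 in `C=[CH:6][N:5](C)C`. Count the heavy neighbours of C6: on the left it holds C2 and the methylene end, on the right N5 and the methylene end. C2 and O3 stay bonded throughout, drawn as a double bond on the left and a triple bond on the right. So this is loss of carbon monoxide from an amide, with the nitrogen handed over to the neighbouring carbon. In the calculation, C2, C6 and N5 form a ring of three at the transition state, and C2-O3 lies outside it. Two things are open: where that transition state lies on the way, and how high it stands.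

For the numbers that come, energies are given in electronic energy at B3LYP-D3(BJ)/def2-SVP in the gas phase, unless something else is named, and a barrier is counted from the minimum at the reactant end of the path, and bond orders are Wiberg bond orders in the IAO basis. The path has a single stage. Take N5 and C6, the two atoms on either side of C2, where the new bond has to appear: at 1% of the stretch of the path in which the bonds change the electronic energy at B3LYP-D3(BJ)/def2-SVP in the gas phase is 17.2 kcal/mol above the minimum at the reactant end of the path, with N5-C6 at 2.45 Å (bond order 0.02), C2-C6 at 1.50 Å (0.97), N5-C2 at 1.41 Å (1.06).

Where on the path does the transition state lie? The transition state comes at 67% of the stretch of the path in which the bonds change. How high does the step go? The calculation gives it a barrier in electronic energy above the minimum at the reactant end of the path at B3LYP-D3(BJ)/def2-SVP in the gas phase that comes to 88.4 kcal/mol. Right beside it stands a barrier in electronic energy above the minimum at the reactant end of the path at ωB97M-V/def2-TZVP//B3LYP-D3(BJ)/def2-SVP in the gas phase that comes to 90.4 kcal/mol. What do N5-C6, C2-C6 and N5-C2 look like at that point? At 67% of the stretch of the path in which the bonds change the electronic energy at B3LYP-D3(BJ)/def2-SVP in the gas phase is 88.4 kcal/mol above the minimum at the reactant end of the path, with N5-C6 at 1.65 Å (bond order 0.66), C2-C6 at 1.59 Å (0.78), N5-C2 at 1.65 Å (0.69). Is this transition state early, central or late? The three forming and breaking bonds have made 41% of their change in bond order at the transition state, on average: by that measure (under 40% early, over 60% late) it is central; where it lies on the way, in per cent of the stretch, is another measure.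

Then follow C2, the atom that has to leave with O3 and that holds both bonds to be broken: at 74% of the stretch of the path in which the bonds change the electronic energy at B3LYP-D3(BJ)/def2-SVP in the gas phase is 83.5 kcal/mol above the minimum at the reactant end of the path, with N5-C6 at 1.55 Å (bond order 0.82), C2-C6 at 1.69 Å (0.60), N5-C2 at 1.78 Å (0.50). The point at 74% of that stretch is not the path's end: its energy stands 62.1 kcal/mol above the minimum at the product end of the path. The calculation assigns the step a 21.4 kcal/mol reaction energy in electronic energy between the minima at the two ends of the path at B3LYP-D3(BJ)/def2-SVP in the gas phase.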